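Student: Which bonds have to be made and broken in `ClC=[C:9]=[O:2].C[C:5](F)=[C:6]=O>>C[C@@:5]1(F)/[C:9](=C\Cl)[O:2][C:6]1=O`?

Tutor: C5-C9 and C6-O2 are the two bonds to make. C5-C6 drops to a single bond and C9-O2 drops to a single bond, each atom pair staying joined. The step drawn here, read from left to right, is a [2+2] cycloaddition of two ketenes to a 4-alkylidene beta-lactone (the diketene type).

Let us take the molecules one at a time. On the left, `[O:2]=[C:9]=CCl` is a ketene whose end carbon bears chlorine and one hydrogen; its central carbon is C9, double-bonded to O2. Beside it, `C[C:5](F)=[C:6]=O` is a second ketene, with C5 as the end carbon, bearing a methyl group and fluorine, and C6 as the central carbon, double-bonded to its oxygen. The product `C[C@:5]1(F)[C:6](=O)[O:2]/[C:9]1=C/Cl` has a four-membered ring of C5, C9, O2 and C6. C5 now carries four different groups: methyl, fluorine, C9 and C6, and the drawing gives it one configuration. C6 is a carbonyl carbon, and C9 bears an exocyclic double bond to the carbon with chlorine and hydrogen, with one geometry drawn.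

The two levels differ in how the energy is computed, not in the structures: the geometries are those of B3LYP-D3(BJ)/def2-SVP; reaction energies are differences between the separate, relaxed molecules of the two sides; the comparison is of electronic energies in the gas phase. This step's reaction energy reads -44.5 kcal/mol at M06-2X/def2-TZVP and -46.2 kcal/mol at ωB97M-V/def2-TZVP; the shift is -1.7 kcal/mol. Over 134 counted steps of this class, the shift has its median at -1.9 kcal/mol; -2.5 kcal/mol to -1.3 kcal/mol holds eight of ten; this step, one of those counted, lies inside that span. For a further step in this class, its reaction energy at M06-2X/def2-TZVP less 1.9 kcal/mol stands for the one at ωB97M-V/def2-TZVP, with a margin of 0.6 kcal/mol, as far as that span reaches from the median; the margin tells how well the one level can stand in for the other in this class, not how accurate either is. Applied to this step, the rule turns -44.5 kcal/mol into -46.4 kcal/mol (less 1.9 kcal/mol), against -46.2 kcal/mol at ωB97M-V/def2-TZVP, a gap of 0.2 kcal/mol, inside the margin.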